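`C[N:3]=[N+:6]=[N-:8].CC(C)(C)C[C:1]#[CH:9]`

The exam question is this: how high is the barrier of the step below, and how does that height depend on the starting point of the count and on the level of theory?

The ring of five reacting atoms holds N3, N6 and N8 of the azide and C1 and C9 of the alkyne, in the step `C[N:3]=[N+:6]=[N-:8].CC(C)(C)C[C:1]#[CH:9]>>CC(C)(C)C[c:1]1[n:3](C)[n:6][n:8][cH:9]1`. The step drawn here, read from left to right, is a 1,3-dipolar cycloaddition of an azide to an alkyne. The azide `C[N:3]=[N+:6]=[N-:8]` is a chain of three nitrogens, N3, N6 and N8, with a methyl group on N3 and formal charges on N6 and N8. The alkyne `[CH:9]#[C:1]CC(C)(C)C` has its triple bond between C1 and C9; C9 carries hydrogen, and C1 carries a methylene group bearing a tert-butyl group. Two bonds form, N3-C1 and N8-C9, and they close the ring of the product `C[n:3]1[n:6][n:8][cH:9][c:1]1CC(C)(C)C`. In that product the methyl group on N3 and the methylene group on C1 stand on neighbouring ring atoms. C1-C9, N3-N6 and N6-N8 remain as bonds of the ring.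

Three questions are open. How high does the saddle point between these two ends stand? From which starting point is that height counted? How far does the number move when the same geometries meet another level of theory?

An answer needs a convention: what follows is electronic energy at ωB97M-V/def2-TZVP on geometries from B3LYP-D3(BJ)/def2-SVP in the gas phase, with each barrier counted from the separated molecules, wherever nothing else is named. Under that convention the saddle point carries a barrier of 20.3 kcal/mol above the separated molecules, in electronic energy at ωB97M-V/def2-TZVP//B3LYP-D3(BJ)/def2-SVP in the gas phase.

Now the starting point of the count. The separated molecules are one zero, and the minimum at the reactant end of the path is a second. The same saddle point also has a barrier of 25.1 kcal/mol above the complex of the two partners, in electronic energy at ωB97M-V/def2-TZVP//B3LYP-D3(BJ)/def2-SVP in the gas phase. How far apart do the two zeros lie at the level that supplied the geometries? Counted from the complex of the two partners the barrier in electronic energy at B3LYP-D3(BJ)/def2-SVP in the gas phase is 6.0 kcal/mol higher than counted from the separated molecules. One caution: in a basis of this size each partner borrows the other's basis functions once the two are close, which lowers the complex and the transition state by a few kcal/mol against the separated molecules (basis-set superposition).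

That leaves the level of theory. Keep the structures fixed and change the method alone. On the geometries optimised at B3LYP-D3(BJ)/def2-SVP, the saddle point's and those of the minima on both sides, the barrier in electronic energy above the separated molecules in the gas phase comes to 14.6 kcal/mol at B3LYP-D3(BJ)/def2-SVP, 13.5 kcal/mol at B3LYP-D3(BJ)/6-31G(d), 23.1 kcal/mol at M06-2X/def2-TZVP, 20.1 kcal/mol at ωB97X-D/6-311+G(d,p) and 20.3 kcal/mol at ωB97M-V/def2-TZVP. Each of these values can also be read as a shift against the level that supplied the geometries. The case with the same functional and another basis set comes next. Set against B3LYP-D3(BJ)/def2-SVP, B3LYP-D3(BJ)/6-31G(d)//B3LYP-D3(BJ)/def2-SVP lowers the barrier, counted from the separated molecules, by 1.1 kcal/mol; both barriers are in electronic energy in the gas phase. A change of functional as well gives a further case. Set against B3LYP-D3(BJ)/def2-SVP, ωB97X-D/6-311+G(d,p)//B3LYP-D3(BJ)/def2-SVP raises the barrier, counted from the separated molecules, by 5.5 kcal/mol; both barriers are in electronic energy in the gas phase. The remaining level is read the same way. Set against B3LYP-D3(BJ)/def2-SVP, M06-2X/def2-TZVP//B3LYP-D3(BJ)/def2-SVP raises the barrier, counted from the separated molecules, by 8.5 kcal/mol; both barriers are in electronic energy in the gas phase.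

What remains is where the step leads. The step has a reaction energy that comes to -67.8 kcal/mol between the minima at the two ends of the path, in electronic energy at ωB97M-V/def2-TZVP//B3LYP-D3(BJ)/def2-SVP in the gas phase. The path has a reaction energy that comes to -66.4 kcal/mol between the minima at the two ends of the path, in electronic energy at B3LYP-D3(BJ)/def2-SVP in the gas phase.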